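The forecaster could see the structures and the list of bonds that change. It could see no energy, no length and no bond order. Anyone can read the same drawing. The reactant is `[N-:2]=[N+:9]=[CH:4][C:1](=[O:7])[CH2:5]Cl`: C4 carries the diazo unit of N9 and N2, C1 is the carbonyl carbon with O7, and C5, the chloromethyl carbon, is joined to C1. The products are `[N:2]#[N:9]` and `[O:7]=[C:1]=[CH:4][CH2:5]Cl`, and in the second of these C5 sits on C4. Three bonds are at stake: C5-C4 forms, while C5-C1 and C4-N9 break. What has to be known is how high the climb is, how long these three bonds are at the saddle point, and where that point lies on the way from one end to the other.

The forecaster reasoned that dinitrogen would be an excellent leaving group. The forecaster expected C4-N9 to be well stretched at the saddle point and to lead the motion. The forecaster thought that the chlorine would make C5 a somewhat poorer migrating group than a plain alkyl carbon. The forecaster inferred that the migration would lag and that the barrier would be raised a little. The forecaster pictured all of this as one coupled event under a single barrier, and the forecaster guessed a figure for its height. At the saddle point C5-C1 should be stretched but still far from broken, and C5-C4 should be only beginning to form. The forecaster concluded that the overall position would be central.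

Any energy needs a stated convention: barriers are counted from the minimum at the reactant end of the path; unless something else is named they are given in electronic energy, in the gas phase, at B3LYP-D3(BJ)/def2-TZVP//B3LYP-D3(BJ)/def2-SVP. How far apart do the two ends of the path lie? Between them the calculation places a reaction energy in electronic energy between the minima at the two ends of the path at B3LYP-D3(BJ)/def2-TZVP//B3LYP-D3(BJ)/def2-SVP in the gas phase that comes to -30.3 kcal/mol. Whether the surroundings matter can be asked ahead of the height itself. Going from the gas phase to a conductor-like polarizable continuum model of acetonitrile at B3LYP-D3(BJ)/def2-SVP, in electronic energy, lowers the barrier, counted from the reactant at its lowest located minimum, by 2.5 kcal/mol. Going from the gas phase to a conductor-like polarizable continuum model of toluene at B3LYP-D3(BJ)/def2-SVP, in electronic energy, lowers the barrier, counted from the reactant at its lowest located minimum, by 1.3 kcal/mol. Now the height, and the question of how much the answer depends on the method. On the geometries optimised at B3LYP-D3(BJ)/def2-SVP, the saddle point's and those of the minima on both sides, the barrier in electronic energy above the minimum at the reactant end of the path in the gas phase comes to 49.0 kcal/mol at B3LYP-D3(BJ)/def2-SVP, 41.5 kcal/mol at M06-2X/6-311+G(d,p), 54.2 kcal/mol at PBE0-D3(BJ)/def2-SVP, 43.0 kcal/mol at ωB97X-D/def2-TZVP and 42.6 kcal/mol at B3LYP-D3(BJ)/def2-TZVP. The blind forecast of 30.0 kcal/mol for the barrier in electronic energy above the minimum at the reactant end of the path at B3LYP-D3(BJ)/def2-TZVP//B3LYP-D3(BJ)/def2-SVP in the gas phase was 12.6 kcal/mol too low.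

Next comes the geometry of the saddle point. How close has the migrating carbon come to its new partner? The optimised structure has C5-C4 measuring 2.20 Å at the transition state, and the other end of the path has C5-C4 measuring 1.49 Å at the product end of the path. The blind forecast of 2.05 Å for C5-C4 at the transition state was 0.15 Å too short, which counts as a hit. What of the bond that the migrating carbon has to give up? Here the path runs through C5-C1 measuring 1.53 Å at the reactant end of the path and then C5-C1 measuring 1.62 Å at the transition state. The forecast of 1.70 Å for C5-C1 was 0.08 Å too long, which counts as a hit. The departing nitrogen remains to be asked about. Its bond shows C4-N9 measuring 1.31 Å at the reactant end of the path and then C4-N9 measuring 2.21 Å at the transition state.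

Distances call for a second measure: by bond order is meant the Wiberg bond order in the IAO basis, by charge the IAO charge, at B3LYP-D3(BJ)/def2-SVP. How much of each of the three bonds is present at the saddle point? The computed structure carries a bond order of 0.19 for C5-C4 at the transition state, a bond order of 0.77 for C5-C1 and a bond order of 0.21 for C4-N9. And the bonds that only change in order? Those show a bond order of 1.38 for C1-C4, a bond order of 2.96 for N9-N2 and a bond order of 1.76 for C1-O7. What happens to the charge at the departing end? The nitrogen has a charge of 0.26 e on N9 at the reactant end of the path and then a charge of 0.04 e on N9 at the transition state. Its carbon partner has a charge of -0.29 e on C4 at the reactant end of the path and then a charge of -0.22 e on C4 at the transition state.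

One question is left: where on the way does the saddle point lie? That takes each bond measured against its own end point. C5-C4 has covered 18% of the way to its product bond order, and C5-C1 has covered 20% of the way to its product bond order. C4-N9 has covered 85% of the way to its product bond order. How many stages does the path have? The path has a single stage. The three forming and breaking bonds have made 41% of their change in bond order on average at the transition state. The blind forecast that the transition state would be central holds: the saddle point is central.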